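Let's stand at the board and read the partners off the drawing. On the left we have `C=C/[CH:8]=[N+:6](/C)[O-:7]`. C8 carries a vinyl group and is double-bonded to N6; N6 bears a methyl group and O7, with a formal plus charge on N6 and a formal minus charge on O7. The partner is `COC[N:4]=[CH2:2]`. N4 carries the methoxymethyl group and is double-bonded to C2, a methylene end with no substituent. On the right of the arrow stands `C=C[C@@H:8]1[N:6](C)[O:7][N:4](COC)[CH2:2]1`. Reading across, C8-C2 forms and O7-N4 forms, and these two new bonds close a five-membered ring of C8, N6, O7, N4 and C2. C8-N6 drops to a single bond, and C2-N4 drops to a single bond. The vinyl group stays on C8, and the methoxymethyl group stays on N4.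

As drawn, from left to right, this step is a 1,3-dipolar cycloaddition of a nitrone to an imine. This way round is one of two ways in which these two partners could add; calculation alone does not settle which way such partners take in an experiment.

The saddle point and the minima on both sides are optimised at B3LYP-D3(BJ)/def2-SVP. This saddle point has the endo shape, with the methoxymethyl group on N4 pointing to the side of N6. Every other level we take up is a single point on those geometries. What do we want to know? How high is the barrier at each level, what is the reaction energy, and how far does each number differ from the values at the level of the geometry?

What follows is electronic energy at B3LYP-D3(BJ)/def2-SVP in the gas phase, with each barrier counted from the separated molecules, wherever nothing else is named. We begin with the level that found the structures. There the calculation gives a barrier of 19.9 kcal/mol in electronic energy above the separated molecules at B3LYP-D3(BJ)/def2-SVP in the gas phase. For the whole step we write down a reaction energy of 6.4 kcal/mol in electronic energy between the separate, relaxed molecules of the two sides at B3LYP-D3(BJ)/def2-SVP in the gas phase.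

Next on the board comes the first single point. The saddle point now stands at a barrier of 17.8 kcal/mol in electronic energy above the separated molecules at PBE0-D3(BJ)/def2-SVP//B3LYP-D3(BJ)/def2-SVP in the gas phase. Beside it we note a reaction energy of 0.3 kcal/mol in electronic energy between the separate, relaxed molecules of the two sides at PBE0-D3(BJ)/def2-SVP//B3LYP-D3(BJ)/def2-SVP in the gas phase. How large is the shift? In electronic energy in the gas phase, the change from B3LYP-D3(BJ)/def2-SVP to PBE0-D3(BJ)/def2-SVP//B3LYP-D3(BJ)/def2-SVP lowers the barrier, counted from the separated molecules, by 2.1 kcal/mol.

Our last column holds the second single point. Here we write a barrier of 28.4 kcal/mol in electronic energy above the separated molecules at M06-2X/def2-TZVP//B3LYP-D3(BJ)/def2-SVP in the gas phase. For the whole step this level has a reaction energy of 4.9 kcal/mol in electronic energy between the separate, relaxed molecules of the two sides at M06-2X/def2-TZVP//B3LYP-D3(BJ)/def2-SVP in the gas phase. And the shift in this column? In electronic energy in the gas phase, the change from B3LYP-D3(BJ)/def2-SVP to M06-2X/def2-TZVP//B3LYP-D3(BJ)/def2-SVP raises the barrier, counted from the separated molecules, by 8.5 kcal/mol.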